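Take the ring on the left of this drawing, `CC[n:8]1[n:1][c:4](C(C)C)[o:6][c:9]1=O>>CC[N-:8][N+:1]#[C:4]C(C)C.O=[C:9]=[O:6]`: an ethyl group sits on N8, an isopropyl group sits on C4, and C9 carries a carbonyl oxygen. The step drawn here, read from left to right, is a loss of carbon dioxide from a 1,3,4-oxadiazol-2(3H)-one to a nitrile imine. What is the molecule on the left? It is a neutral five-membered ring, and you walk it as N8, N1, C4, O6, C9 and back to N8, with the ring oxygen O6 between C4 and C9. What do you find on the right? You find two molecules. One is an open chain running from the ethyl group through N8, N1 and C4 to the isopropyl group, with a formal negative charge on N8 and a formal positive charge on N1. The other is carbon dioxide, in which C9 holds O6 and the former carbonyl oxygen. Which bonds are gone? Two bonds break, C4-O6 and N8-C9. Which bonds are new? You will find none between atoms that were apart on the left. C9-O6 rises to a double bond. Between C4 and N1 you see a double bond in the ring and a triple bond in the chain.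

One set of geometries, optimised at B3LYP-D3(BJ)/def2-SVP, serves both levels; reaction energies are differences between the separate, relaxed molecules of the two sides; the energies are electronic, in the gas phase. From B3LYP/def2-SVP to B3LYP-D3(BJ)/def2-SVP this step's reaction energy goes from 46.8 kcal/mol to 50.7 kcal/mol; that is a shift of +3.9 kcal/mol. Within the class, over 111 counted steps, the same change of level shifts the reaction energy by +4.6 kcal/mol in the median, by +3.9 kcal/mol to +5.1 kcal/mol in eight of ten; among those counted, this step lies at the lower end of that span. As to a further step of the class, the reaction energy at B3LYP-D3(BJ)/def2-SVP is estimated as the one at B3LYP/def2-SVP plus 4.6 kcal/mol; the margin is 0.7 kcal/mol (how far the span above reaches from its median); that margin is on the change of level alone. On this step: 46.8 kcal/mol plus 4.6 kcal/mol gives 51.4 kcal/mol; at B3LYP-D3(BJ)/def2-SVP the calculation gives 50.7 kcal/mol, 0.7 kcal/mol away, inside the margin.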